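The bonds to be made and broken are named by the atom labels of the reaction as drawn, `CC1=[N:2][CH:6](C)[CH2:8]CO1>>CC(OC[CH3:8])=[N+:2]=[C-:6]C`. Sorted by what happens to the bonds, this step stands with steps that start from one molecule, from two public data sets, recomputed alike, in which likewise a carbon-hydrogen bond forms, a carbon-carbon bond breaks, a carbon-hydrogen bond breaks and a carbon-nitrogen single bond becomes a double bond. Membership goes by the changing bonds and by which of them share an atom, not by what else the molecule bears; the largest member has 10 non-hydrogen atoms. The reactant is one neutral molecule, a six-membered ring of four carbons, one oxygen and one nitrogen. Starting from the ring oxygen, a carbon bearing a methyl group is joined by a double bond to N2; N2 is singly bonded to C6; C6 carries a methyl group and H6 and is bonded to the methylene C8; and C8 is linked through a further methylene back to the oxygen. In this step H6 passes from C6 to C8: C6-H6 breaks, C8-H6 forms, and C6-C8 breaks in the same step, which opens the ring. C6-N2 rises to a double bond. The product is an open chain in which C8 is the methyl end of an ethoxy group, N2 now bears a formal positive charge, and C6, holding its methyl group and no hydrogen, bears a formal negative charge. In the calculation, three of the four named atoms form a ring at the saddle point, and the other labelled atom lies outside it. Both barriers are electronic energies in the gas phase, counted from the minimum at the reactant end of the path, on geometries from B3LYP-D3(BJ)/def2-SVP. At B3LYP-D3(BJ)/def2-SVP this step's barrier is 76.1 kcal/mol, at ωB97M-V/def2-TZVP 84.8 kcal/mol: a move by +8.7 kcal/mol. Its class, 94 steps computed alike, has a median of +5.3 kcal/mol for that change, with eight of ten from +0.8 kcal/mol to +9.3 kcal/mol: this step lies inside that span. Add the class's median to a barrier at B3LYP-D3(BJ)/def2-SVP: in eight of ten or more of these steps the sum lay within 4.5 kcal/mol of the barrier at ωB97M-V/def2-TZVP; on a next step of the class allow for as much. With nothing added this step's barriers at B3LYP-D3(BJ)/def2-SVP and at ωB97M-V/def2-TZVP lie 8.7 kcal/mol apart; adding the median gives 81.4 kcal/mol and leaves 3.4 kcal/mol: within the allowance. This step belongs to the 94 steps counted.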